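Start with what sits on the reacting atoms of the two molecules in front of you. The first is `[CH:5]#[N+:1][CH2-:3]`, the parent nitrile ylide. Its atom C3 is a methylene end with a formal negative charge, bonded to N1, which has a formal positive charge. N1 is triple-bonded to C5, and C5 carries one hydrogen. The second molecule is `C[Si](C)(C)CC[C:9]#[CH:6]`, a terminal alkyne. C6 carries a single hydrogen. C9 carries a chain of two methylene groups that ends in a trimethylsilyl group.

How can these two meet? The ylide ends C3 and C5 each have to find one alkyne carbon, and there are two ways to pair them. Path 1 is drawn as `[CH:5]#[N+:1][CH2-:3].C[Si](C)(C)CC[C:9]#[CH:6]>>C[Si](C)(C)CC[C:9]1=[CH:6][CH:5]=[N:1][CH2:3]1`: C5-C6 forms and C3-C9 forms. Path 2 is drawn as `[CH:5]#[N+:1][CH2-:3].C[Si](C)(C)CC[C:9]#[CH:6]>>C[Si](C)(C)CC[C:9]1=[CH:6][CH2:3][N:1]=[CH:5]1`: C5-C9 forms and C3-C6 forms. On either path two bonds form. Each product is a five-membered ring, `C[Si](C)(C)CC[C:9]1=[CH:6][CH:5]=[N:1][CH2:3]1` on path 1 and `C[Si](C)(C)CC[C:9]1=[CH:6][CH2:3][N:1]=[CH:5]1` on path 2. The difference lies in the neighbour of the chain-bearing carbon: C9 is bonded to C3 in the first product and to C5 in the second.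

Which pairing should you pick from the structures alone? The forecaster reasoned that the highest occupied orbital of the ylide would be concentrated on C3. It reasoned that the lowest unoccupied orbital of the alkyne would have its larger lobe on C6. The forecaster thought that C6 would also be the open site, with no substituent on it. It argued that the chain would be only a weak inductive donor, and that C9 would be the less attractive site for C3. The forecaster assumed that the slender carbon C5 would close onto the substituted C9. It judged that path 1 would mismatch the orbitals by putting C3 on C9. The forecaster expected that path 2 would have the lower barrier.

Fix what the energies mean: the level is ωB97M-V/def2-TZVP//B3LYP-D3(BJ)/def2-SVP in the gas phase and the energies are given in electronic energy, unless something else is named; a barrier is counted from the separated molecules. The blind forecast that path 2 would have the lower barrier does not hold: the barrier in electronic energy above the separated molecules at ωB97M-V/def2-TZVP//B3LYP-D3(BJ)/def2-SVP in the gas phase on path 2, 9.5 kcal/mol, and that on path 1, 10.3 kcal/mol, are about the same.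

How wide is the gap between the two? The barrier in electronic energy above the separated molecules at ωB97M-V/def2-TZVP//B3LYP-D3(BJ)/def2-SVP in the gas phase of path 1 and that of path 2 lie 0.8 kcal/mol apart, which counts as about the same. Path 2 and path 1 lie too close to name a winner.

Now go inside the transition states, and you need a further convention for that: charges are IAO charges and bond orders are Wiberg bond orders in the IAO basis, at B3LYP-D3(BJ)/def2-SVP. Where do the saddle points stand on their paths? The transition state is early in both paths. Do the two new bonds of a path differ in progress? Take path 1: at the transition state of path 1, C3-C9 and C5-C6 are about equally far along. And path 2? At the transition state of path 2, C3-C6 and C5-C9 are about equally far along.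

Here the paths do part ways, in the alkyne carbons. Keep in mind which end each carbon meets: on path 1, C6 meets C5, and on path 2, C6 meets C3. On path 1 the alkyne carbons carry -0.24 e on C6 at the transition state of path 1 and -0.07 e on C9. On path 2 the same two carbons carry -0.28 e on C6 at the transition state of path 2 and -0.03 e on C9.

Several other measures can be set side by side. The two paths are about the same in the mean share of their change in bond order that the two forming bonds have made, the charge on C5, the charge on C3 and the synchronicity, all at the transition state.

Now go to the far end of each path, the two rings. The reaction energy in electronic energy between the separate, relaxed molecules of the two sides at ωB97M-V/def2-TZVP//B3LYP-D3(BJ)/def2-SVP in the gas phase on path 2, -94.1 kcal/mol, is higher than that on path 1, -95.9 kcal/mol.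

One further pair of barriers belongs beside the first. The barrier in electronic energy above the separated molecules at B3LYP-D3(BJ)/def2-SVP in the gas phase on path 2, 7.4 kcal/mol, and that on path 1, 8.0 kcal/mol, are about the same.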